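I begin with the drawing: `O=[N+]([O-])c1ccc(/[CH:4]=[CH:8]/[O:2][CH2:7][CH:1]=[CH2:5])cc1>>O=[N+]([O-])c1ccc([C@@H:4]([CH2:5][CH:1]=[CH2:7])[CH:8]=[O:2])cc1`. The benzene ring with its para nitro group sits on C4. C4 is double-bonded to C8, and C8 carries O2. From O2 the allyl chain runs through C7 and C1 out to C5. Between the two sides I can read the changes directly. C4-C5 forms and O2-C7 breaks. C8-O2 rises to a double bond, and C4-C8 drops to a single bond. C7-C1 rises to a double bond, and C1-C5 drops to a single bond.

The step drawn here, read from left to right, is a Claisen-type [3,3]-sigmatropic rearrangement of an allyl vinyl or allyl aryl ether, sulfide or amine.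

At the saddle point the six atoms C4, C8, O2, C7, C1 and C5 form a ring, and its shape is a boat. What barrier should I picture? The forecaster reasoned that a boat would cost more than a chair because its two fragments would be eclipsed. It reasoned that the aryl group would lose part of its conjugation as C4 turned pyramidal. The forecaster assumed that the nitro group would offset this by stabilizing negative charge on the enol-ether carbon. The forecaster concluded that the aryl group would not strongly raise the barrier.

I need a number now. What follows is electronic energy at ωB97M-V/def2-TZVP on geometries from B3LYP-D3(BJ)/def2-SVP in the gas phase, with each barrier counted from the reactant at its lowest located minimum, wherever nothing else is named. For this saddle point the calculation finds a 36.1 kcal/mol barrier above the reactant at its lowest located minimum, in electronic energy at ωB97M-V/def2-TZVP//B3LYP-D3(BJ)/def2-SVP in the gas phase. The blind forecast of 34.0 kcal/mol for the barrier in electronic energy above the reactant at its lowest located minimum at ωB97M-V/def2-TZVP//B3LYP-D3(BJ)/def2-SVP in the gas phase lies 2.1 kcal/mol under the calculated value.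

I commit to that bare electronic value and go through the other kinds of energy. I take zero-point energy next and arrive at a 34.3 kcal/mol barrier above the reactant at its lowest located minimum, in electronic energy with zero-point energy at ωB97M-V/def2-TZVP//B3LYP-D3(BJ)/def2-SVP in the gas phase. With enthalpy I have a 34.0 kcal/mol barrier above the reactant at its lowest located minimum, in enthalpy at ωB97M-V/def2-TZVP//B3LYP-D3(BJ)/def2-SVP in the gas phase. The free energy of activation is the difference in free energy between the saddle point and the reactant minimum from which the step starts. The harmonic treatment gives a 35.3 kcal/mol barrier above the reactant at its lowest located minimum, in free energy (harmonic, 1 atm) at ωB97M-V/def2-TZVP//B3LYP-D3(BJ)/def2-SVP in the gas phase. The treatment of the low modes comes next, and there I find a 34.9 kcal/mol barrier above the reactant at its lowest located minimum, in free energy (low modes after Grimme, 1 atm) at ωB97M-V/def2-TZVP//B3LYP-D3(BJ)/def2-SVP in the gas phase. For the standard state I write down a 35.3 kcal/mol barrier above the reactant at its lowest located minimum, in free energy (harmonic, 1 M) at ωB97M-V/def2-TZVP//B3LYP-D3(BJ)/def2-SVP in the gas phase, and beside it a 34.9 kcal/mol barrier above the reactant at its lowest located minimum, in free energy (low modes after Grimme, 1 M) at ωB97M-V/def2-TZVP//B3LYP-D3(BJ)/def2-SVP in the gas phase.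

Now I keep the geometries and change the method. The barrier in electronic energy above the reactant at its lowest located minimum in the gas phase, always with the saddle point and the minima on both sides as optimised at B3LYP-D3(BJ)/def2-SVP, comes to 30.0 kcal/mol at B3LYP-D3(BJ)/def2-SVP, 36.5 kcal/mol at M06-2X/6-311+G(d,p), 37.7 kcal/mol at M06-2X/def2-TZVP, 36.0 kcal/mol at ωB97X-D/def2-TZVP and 36.1 kcal/mol at ωB97M-V/def2-TZVP. I read each shift from the same starting point. Going from B3LYP-D3(BJ)/def2-SVP to M06-2X/6-311+G(d,p)//B3LYP-D3(BJ)/def2-SVP, in electronic energy in the gas phase, raises the barrier, counted from the reactant at its lowest located minimum, by 6.5 kcal/mol. Going from B3LYP-D3(BJ)/def2-SVP to M06-2X/def2-TZVP//B3LYP-D3(BJ)/def2-SVP, in electronic energy in the gas phase, raises the barrier, counted from the reactant at its lowest located minimum, by 7.7 kcal/mol. Going from B3LYP-D3(BJ)/def2-SVP to ωB97X-D/def2-TZVP//B3LYP-D3(BJ)/def2-SVP, in electronic energy in the gas phase, raises the barrier, counted from the reactant at its lowest located minimum, by 6.0 kcal/mol.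

Where does the step lead? The forecaster argued that trading a carbon-carbon double bond and a carbon-oxygen single bond for a carbon-oxygen double bond and a carbon-carbon single bond should release energy. It expected the lost conjugation between the ring and the old double bond to reduce that gain slightly.

The path closes with a reaction energy that comes to -13.6 kcal/mol between the minima at the two ends of the path, in electronic energy at ωB97M-V/def2-TZVP//B3LYP-D3(BJ)/def2-SVP in the gas phase. I also note a reaction energy that comes to -10.3 kcal/mol between the minima at the two ends of the path, in electronic energy at B3LYP-D3(BJ)/def2-SVP in the gas phase. The end points give a reaction energy that comes to -15.2 kcal/mol between the reactant and the product, each at its lowest located minimum, in electronic energy at ωB97M-V/def2-TZVP//B3LYP-D3(BJ)/def2-SVP in the gas phase. The blind forecast of -16.0 kcal/mol for the reaction energy in electronic energy between the reactant and the product, each at its lowest located minimum at ωB97M-V/def2-TZVP//B3LYP-D3(BJ)/def2-SVP in the gas phase lies 0.8 kcal/mol under the calculated value and counts as a hit.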